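Bonds to make and break in `C/[N+:5]([CH2-:2])=[CH:4]/C#N.CO[C:8]#[C:1]C>>CO[C:8]1=[C:1](C)[CH2:2][N:5](C)[C@@H:4]1C#N`: C4-C8 and C2-C1 form, and no bond breaks outright. The step drawn here, read from left to right, is a 1,3-dipolar cycloaddition of an azomethine ylide to an alkyne. The ylide `[CH2-:2]/[N+:5](C)=[CH:4]\C#N` carries a formal plus on N5 and a formal minus on C2, its methylene end. N5 also bears a methyl group and is double-bonded to C4, a carbon with one hydrogen and a cyano group. The alkyne `C[C:1]#[C:8]OC` has its triple bond between C8 and C1; C8 bears a methoxy group and C1 a methyl group. The new bonds pair the cyano-bearing carbon of the ylide with the methoxy-bearing alkyne carbon, and the methylene end with the methyl-bearing alkyne carbon. The product `CO[C:8]1=[C:1](C)[CH2:2][N:5](C)[C@@H:4]1C#N` has a new five-membered ring of C8, C1, C2, N5 and C4. In it, C8-C1 is a double bond, N5-C4 is a single bond, N5 and C2 carry no formal charge, and C4 is a stereocentre. Barriers from the complex of the two partners, in electronic energy, in the gas phase, on geometries optimised at B3LYP-D3(BJ)/def2-SVP. From B3LYP/def2-SVP to B3LYP-D3(BJ)/def2-SVP this step's barrier goes from 12.9 kcal/mol to 11.2 kcal/mol: by -1.7 kcal/mol. In its class the 37 steps computed alike have a median move of -2.3 kcal/mol; the middle eight tenths reach from -3.1 kcal/mol to -1.0 kcal/mol: this step lies inside that span. Take the barrier at B3LYP/def2-SVP of a next step computed alike and add the median of its class; the barrier at B3LYP-D3(BJ)/def2-SVP should lie within 1.3 kcal/mol of that: in eight of ten cases or more a counted step stayed within the allowance. Left as it stands, this step's 12.9 kcal/mol at B3LYP/def2-SVP lies 1.7 kcal/mol from its barrier at B3LYP-D3(BJ)/def2-SVP; counting the median in, the sum is 10.6 kcal/mol, the distance 0.6 kcal/mol: within the allowance. The 37 steps counted include this step.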